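In `C=[C:5](C/[C:2](O)=[CH:6]/N)[O:7]C>>C=[C:5]1C[C@:2]1(O)[C@@H:6](N)[O:7]C`, the bonds C2-C5 and C6-O7 have to form and C5-O7 has to break. A carbon-carbon bond forms, a carbon-oxygen bond forms, a carbon-oxygen bond breaks and a carbon-carbon double bond becomes a single bond: this pattern the step shares with the other members of its class, steps that start from one molecule, all from a public data set, all recomputed at one level. For the class it counts which bonds change and which of them share an atom, nothing else in the molecule; no member has more than 10 non-hydrogen atoms. The reactant is an open chain of five carbon atoms with two carbon-carbon double bonds. At one end lies the terminal methylene double bond to C5, and C5 also bears the methoxy group through O7. A methylene group links C5 to C2. C2 bears a hydroxyl group and is double-bonded to C6, which bears an amino group and one hydrogen at the other end of the chain. This C2-C6 double bond drops to a single bond. At the saddle point the reacting atoms C2, C5, O7 and C6 form a ring of four atoms. New in the product is a ring of three carbon atoms: C2, C5 and the linking methylene carbon. C5 now bears the terminal methylene as its only group outside that ring; C2 bears the hydroxyl group and C6, and C6 bears the amino group, the methoxy group and one hydrogen, with C2 and C6 drawn as stereocentres. The two barriers told here count from the minimum at the reactant end of the path; in this class one molecule passes through the saddle point; all at B3LYP-D3(BJ)/def2-SVP in the gas phase, the geometries and harmonic frequencies too. Zero-point energy is what a molecule's vibrations keep at absolute zero; a barrier takes in its change from starting point to saddle point. This step has an electronic barrier of 82.8 kcal/mol; with zero-point energy it stands at 79.3 kcal/mol: a correction of -3.5 kcal/mol. 120 of this class's steps give a median correction of -2.5 kcal/mol; their middle four fifths span -3.4 kcal/mol to -1.7 kcal/mol; the step told here lies under that range. With 2.5 kcal/mol taken off, the electronic barrier met the barrier with zero-point energy within 0.9 kcal/mol in at least four of five counted steps; the same serves for a further step of the class. Here: 80.3 kcal/mol with the median correction, 79.3 kcal/mol by the calculation: 1.0 kcal/mol apart, outside the margin.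

How often such an estimate holds was counted on some computed cases of the class; for further cases it may hold less often.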